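What the forecaster could see was the two drawn molecules, the product, the bonds that change, and the method to be used. What it could not see was any computed number. To name the players: partner A is `COC(=O)[c:8]1[cH:5][cH:9][cH:6]o1`, which bears C5, C6, C8 and C9, and partner B is `C[N:3]=[O:4]`, which bears N3 and O4. Partner A is a five-membered ring with one ring oxygen; C8 carries the methyl ester group and C6 carries only a hydrogen. In the product C6-N3 forms and C8-O4 forms, so the ring of partner A is bridged across its two carbons next to oxygen.

The forecaster reasoned that nitrogen would be the end of partner B that takes electrons from the ring carbons. It thought C6 would be the ring end readiest to give them, so that C6-N3 should be the bond with the shorter distance at the saddle point. The forecaster argued that the ester group should pull electron density out of C8, and that C8-O4 should therefore remain the longer of the two contacts. On the barrier, the forecaster judged partner B to be small and reactive. It also thought partner A would have to give up the stabilisation of its ring, and that the ester group would slow the addition, so a value in the middle range for such additions was expected. The forecaster assumed a moderate release of energy, and it concluded that the saddle point would be central.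

Now to the optimised saddle point, where the reacting atoms make a ring of six in the endo arrangement. The nitrogen contact comes out as C6-N3 at 1.61 Å at the transition state. The forecast of 2.05 Å for C6-N3 is 0.44 Å longer than the calculated value. The oxygen contact is next, with C8-O4 at 1.95 Å. On this second distance, the forecast of 2.30 Å for C8-O4 is 0.35 Å longer than the calculated value.

Distances alone do not say how much bonding is in place, and for that a convention is needed: the bond orders are of Wiberg's kind, in the IAO basis and the charges are IAO charges, at B3LYP-D3(BJ)/def2-SVP. On the nitrogen side, C6-N3 stands at 83% of its change in bond order at the transition state; on the oxygen side, C8-O4 stands at 47% of its change in bond order. For the pair, on average the two forming bonds stand at 65% of their change in bond order. As to where the saddle point sits along the way, the blind forecast that the transition state would be central does not hold: the transition state is late.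

That leaves the height of the climb. A word on bookkeeping: unless something else is named, an energy here is an electronic energy at ωB97M-V/def2-TZVP on geometries from B3LYP-D3(BJ)/def2-SVP in the gas phase, and a barrier is counted from the separated molecules. The overall change from the two partners to the bicyclic product is a -1.8 kcal/mol reaction energy in electronic energy between the separate, relaxed molecules of the two sides at ωB97M-V/def2-TZVP//B3LYP-D3(BJ)/def2-SVP in the gas phase. To reach the saddle point the partners face a barrier in electronic energy above the separated molecules at ωB97M-V/def2-TZVP//B3LYP-D3(BJ)/def2-SVP in the gas phase that comes to 20.1 kcal/mol. The blind forecast of 17.0 kcal/mol for the barrier in electronic energy above the separated molecules at ωB97M-V/def2-TZVP//B3LYP-D3(BJ)/def2-SVP in the gas phase lies 3.1 kcal/mol under the calculated value.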